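The step is drawn as `CC[CH:2]=[N+:5]=[N-:3].CC[C:4](C)=[S:7]>>CC[C@H:2]1[N:5]=[N:3][C@:4](C)(CC)[S:7]1`. The step drawn here, read from left to right, is a 1,3-dipolar cycloaddition of a diazo compound to a thiocarbonyl group. On the left, the diazo compound has an ethyl group and one hydrogen on C2, which is doubly bonded to N5; N5 carries a formal positive charge and is doubly bonded to the terminal N3, which carries a formal negative charge. The thiocarbonyl partner has a methyl group and an ethyl group on C4, which is doubly bonded to S7. On the right stands one neutral molecule, a five-membered ring of C2, N5, N3, C4 and S7, in which the two adjacent nitrogen atoms are joined by a double bond and the sulfur atom links the two ring carbons. Two bonds are new: C2-S7 joins the carbon end of the diazo unit to the sulfur atom, and N3-C4 joins the terminal nitrogen to the thiocarbonyl carbon. C2-N5 drops to a single bond, and S7-C4 drops to a single bond. The formal charges of the diazo unit are gone on the product side. C2 and C4 each carry four different substituents in the product and are drawn as stereocentres with defined configurations; neither reactant has a stereocentre. All energies are electronic energies in the gas phase; reaction energies are differences between the separate, relaxed molecules of the two sides; one set of geometries, optimised at B3LYP-D3(BJ)/def2-SVP, serves both levels. This step's reaction energy reads -34.7 kcal/mol at B3LYP-D3(BJ)/def2-SVP and -30.9 kcal/mol at B3LYP-D3(BJ)/def2-TZVP: a shift of +3.8 kcal/mol. For this class (71 counted steps), the same change of level shifts the reaction energy by +3.5 kcal/mol in the median, by +2.7 kcal/mol to +4.6 kcal/mol in eight of ten; this step, one of those counted, lies inside that span. As to a further step of the class, its reaction energy at B3LYP-D3(BJ)/def2-SVP plus 3.5 kcal/mol stands for the one at B3LYP-D3(BJ)/def2-TZVP; 1.1 kcal/mol is the margin, as far as that span reaches from the median; the margin is on the shift between the two levels alone, not on how accurate either level is. Applied to this step, the rule turns -34.7 kcal/mol into -31.2 kcal/mol (plus 3.5 kcal/mol), against -30.9 kcal/mol at B3LYP-D3(BJ)/def2-TZVP, a gap of 0.3 kcal/mol, inside the margin. For steps of this kind the more reliable ωB97M-V/def2-TZVP puts the reaction energy about 9 kcal/mol lower than B3LYP-D3(BJ)/def2-TZVP does, which would make it about -40 kcal/mol for this step.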